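Which bonds change in `C[C:1](C(O)N[CH3:4])=[O:7]>>C[C:1]1([OH:7])C(O)N[CH2:4]1`, and how high is the barrier of this step? C4-C1 and O7-H4 have to be made, C4-H4 has to be broken, and C1-O7 drops to a single bond. In this step, as in every member of its class, a carbon-carbon bond forms, a hydrogen-oxygen bond forms, a carbon-hydrogen bond breaks and a carbon-oxygen double bond becomes a single bond; the members are steps that start from one molecule, all from two public data sets and recomputed here. The sorting looks at the changing bonds and at which of them share an atom, at nothing beyond in the molecule; the members hold up to 10 non-hydrogen atoms. The reactant `[CH3:4]NC(O)[C:1](C)=[O:7]` is a single open-chain molecule. At its centre stands a carbon that bears a hydroxyl group, one hydrogen and a nitrogen. That carbon is also bonded to C1, the carbon of a carbonyl group, whose oxygen is O7 and which carries a methyl group as well. The nitrogen bears one hydrogen and the methyl group of C4, and H4 is one of the three hydrogens on C4. Between C4 and C1 the chain holds the nitrogen and the hydroxyl-bearing carbon. In the product `C[C:1]1([OH:7])[CH2:4]NC1O` the new C4-C1 bond closes a ring of four atoms: C1, C4, the nitrogen and the hydroxyl-bearing carbon. C1 now bears a methyl group and the new hydroxyl group O7-H4, and C4 is a methylene group bonded to the nitrogen and to C1. Both barriers count from the minimum at the reactant end of the path, at B3LYP-D3(BJ)/def2-SVP in the gas phase, with geometries and harmonic frequencies of that level; in this class one molecule passes through the saddle point. A barrier with zero-point energy is the electronic barrier plus the change in the energy that vibrations retain at absolute zero. With zero-point energy the barrier of this step reads 82.1 kcal/mol, in electronic energy 85.9 kcal/mol: they differ by the correction, -3.8 kcal/mol. Among 96 steps of this class the correction runs from -4.5 kcal/mol to -2.6 kcal/mol in four cases of five, with -3.5 kcal/mol as its median; the step told here lies inside that range. With 3.5 kcal/mol taken off, the electronic barrier met the barrier with zero-point energy within 1.0 kcal/mol in at least four of five counted steps; the same serves for a further step of the class. Checked on this step itself: 82.4 kcal/mol from the rule, 82.1 kcal/mol from the calculation, a distance of 0.3 kcal/mol, inside the margin.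

How often such an estimate holds was counted on some computed cases of the class; for further cases it may hold less often.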